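`CC[O:9][C@@:6]1(CCOC)[N:5]=[N:3]1>>CC[O:9][C:6]CCOC.[N:5]#[N:3]`

`CC[O:9][C@:6]1(CC2CC2)[N:5]=[N:3]1>>CC[O:9][C:6]CC1CC1.[N:5]#[N:3]`

As drawn, from left to right, either reaction is a loss of dinitrogen from a diazirine to a carbene.

The single change between the two structures lies in one group: a methoxymethyl group in the methoxymethyl member, a cyclopropyl group in the cyclopropyl member. Everything else is shared. Each reactant is a diazirine, a three-membered ring of one carbon and two nitrogen atoms. The ring carbon is C6, and the ring nitrogens N5 and N3 are joined by a double bond. Outside the ring, C6 carries two substituents: an ethoxy group, attached through O9, and a methylene carbon. The changed group is bonded to that methylene carbon, so one carbon lies between it and C6, and it stands on no atom that gains or loses a bond. In both reactions C6-N5 and C6-N3 break, and no bond forms between atoms that were apart in the reactant. N5-N3 rises to a triple bond. Each reaction has two products: dinitrogen, made of N5 and N3, and a carbene in which C6 has O9 and the methylene carbon as its two neighbours. The methoxymethyl group and the cyclopropyl group stand unchanged in their carbenes as drawn.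

Gaps of 1.0 kcal/mol or less are left uncalled; the two barriers have one kind of zero: the reactant at its lowest located minimum; both kinds of energy rest on the geometries computed at B3LYP-D3(BJ)/def2-SVP, and the harmonic frequencies are computed there too; every barrier below is computed at B3LYP-D3(BJ)/def2-SVP in the gas phase; 298.15 K and 1 atm, ideal gas, are the conditions of the free energies. In electronic energy the barrier is 28.7 kcal/mol for the methoxymethyl member and 28.1 kcal/mol for the cyclopropyl member; at 0.6 kcal/mol apart the two are too close to call. The barriers in free energy are 27.3 kcal/mol for the methoxymethyl member and 26.2 kcal/mol for the cyclopropyl member: the two lie 1.1 kcal/mol apart, and the cyclopropyl member has the lower barrier. The change from electronic energy to free energy moves the methoxymethyl member's barrier by -1.4 kcal/mol and the cyclopropyl member's by -1.9 kcal/mol; taken as the cyclopropyl member's barrier less the methoxymethyl member's, the gap is -0.6 kcal/mol in electronic energy and -1.1 kcal/mol in free energy, a move of 0.5 kcal/mol. Over 102 counted pairs, made of 78 reactions of this class, a barrier's move has a median size of 2.3 kcal/mol, a gap's move one of 0.5 kcal/mol, and eight of ten gaps move by no more than 1.2 kcal/mol; 60 of the pairs have a gap that is called in electronic energy: in free energy the order is kept in 50 of these, turned round in none and too close to call in 10; the count holds this pair too. As for a further pair of this class, the gap in free energy is usually found within 1.2 kcal/mol of the gap in electronic energy; a single barrier is another matter: its median move, 2.3 kcal/mol, is at least twice the gap's, 0.5 kcal/mol; these numbers leave aside how near the harmonic treatment comes to the truth. With 0.5 kcal/mol, the move of this pair's gap lies within the 1.2 kcal/mol that eight of ten keep; and an order that cannot be called in electronic energy is called in free energy: the lower barrier is the cyclopropyl member's.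

How often such an estimate holds was counted on some computed cases of the class; for further cases it may hold less often.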